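Let's start with what you can see on the drawing, with no energy in sight yet. Here is the dipole with its reacting atoms labelled: `C/[N+:4]([CH2-:8])=[CH:2]/C`. What sits on those atoms? N4 carries a methyl group and the formal plus charge. C2, joined to N4 by the drawn double bond, carries a methyl group too. C8, on the other side of N4, is a methylene end with the formal minus charge.

This same molecule stands in all four members, and only the alkene changes. Take the cyanomethyl member as your example: `C/[N+:4]([CH2-:8])=[CH:2]/C.N#CC[CH:1]=[CH2:3]>>C[N:4]1[CH2:8][CH2:3][C@@H:1](CC#N)[C@H:2]1C`. Now look at the four alkenes: `N#CC[CH:1]=[CH2:3]` for the cyanomethyl member, `CC(=O)O[CH:1]=[CH2:3]` for the acetoxy member, `CO[CH:1]=[CH2:3]` for the methoxy member and `FC(F)(F)[CH:1]=[CH2:3]` for the trifluoromethyl member. In each of them C3 is an unsubstituted methylene end, and C1 bears the group that varies.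

What happens as drawn? C8 bonds to C3 and C2 bonds to C1. Two bonds form, C8-C3 and C2-C1, and the reacting atoms form a ring of five atoms at the transition state. In the drawn structures C2-N4 drops to a single bond, and C1-C3 drops to a single bond as well. The product ring holds N4, C8, C3, C1 and C2, and the varied group ends up on C1, right beside the methyl-bearing C2.

Where does the variation sit, then? Directly on C1, a reacting atom of the alkene. How would you sort the four by what is drawn? Look at the atom bonded to C1. In the acetoxy and methoxy members it is an oxygen. In the cyanomethyl and trifluoromethyl members it is a carbon. The methoxy oxygen carries a methyl group, and the acetoxy oxygen carries a carbonyl carbon. In the trifluoromethyl member the carbon on C1 bears three fluorines. In the cyanomethyl member it is a methylene that links C1 to the cyano group.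

What would one expect from these drawings alone? The forecaster reasoned that the dipole would be a strongly nucleophilic partner. It reasoned that the barrier should then depend on how low the alkene's empty orbital lay. Acceptor groups on C1 were expected to bring the barrier down, and donor groups were expected to push it up. The forecaster judged that the trifluoromethyl group would be the strongest acceptor of the set and should give the lowest barrier. The forecaster reasoned that the cyano group in the cyanomethyl member would act weakly by induction from one carbon away, and that this member should come second. The forecaster argued that the lone pair of the acetoxy oxygen would be partly drained into the carbonyl, and that this group should slow the reaction past the cyanomethyl case but less than a pure ether would. The methoxy group was expected to be a full donor that would raise the empty orbital the most and give the highest barrier.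

Enough reasoning from the drawing. A word on the convention: unless something else is named, an energy here is an electronic energy at ωB97M-V/def2-TZVP on geometries from B3LYP-D3(BJ)/def2-SVP in the gas phase and a barrier is counted from the separated molecules. How high is each barrier? The blind forecast that the barriers would rise in the order the trifluoromethyl member, the cyanomethyl member, the acetoxy member and the methoxy member holds: in rising order of the barrier in electronic energy above the separated molecules at ωB97M-V/def2-TZVP//B3LYP-D3(BJ)/def2-SVP in the gas phase: the trifluoromethyl member, -3.5 kcal/mol; the cyanomethyl member, -1.0 kcal/mol; the acetoxy member, 0.1 kcal/mol; the methoxy member, 5.4 kcal/mol. The four transition states span a range of 8.9 kcal/mol between the lowest and the highest value of the barrier in electronic energy above the separated molecules at ωB97M-V/def2-TZVP//B3LYP-D3(BJ)/def2-SVP in the gas phase in the series.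

What else changes from member to member? Take one quantity at a time, and begin with the energy of the whole reaction, from the separated molecules to the ring. Put this list beside the barriers you have just read. In rising order of the reaction energy in electronic energy between the separate, relaxed molecules of the two sides at ωB97M-V/def2-TZVP//B3LYP-D3(BJ)/def2-SVP in the gas phase: the acetoxy member, -73.1 kcal/mol, and the trifluoromethyl member, -73.0 kcal/mol, and the cyanomethyl member, -72.7 kcal/mol, about the same; the methoxy member, -67.2 kcal/mol.

Next, how far have the bonds come when the system crosses the saddle point? You need one definition for that. By bond order is meant the Wiberg bond order in the IAO basis, at B3LYP-D3(BJ)/def2-SVP. Where does the saddle point stand along the path? The transition state is early in all four members.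

Now take the new bonds one at a time. Begin with C2-C1, which joins the carbon bearing the varied group to the methyl-bearing carbon of the dipole. In rising order of the share of its change in bond order that C2-C1 has made at the transition state: the trifluoromethyl member, 14%; the cyanomethyl member, 23%, and the acetoxy member, 24%, and the methoxy member, 24%, about the same.

The other new bond is C8-C3, between the two methylene ends. Go through it member by member, in the order in which we met them. C8-C3 has made 25% of its change in bond order at the transition state of the cyanomethyl member, and C8-C3 has made 27% of its change in bond order at the transition state of the acetoxy member. Turn to the methoxy member and the trifluoromethyl member. C8-C3 has made 30% of its change in bond order at the transition state of the methoxy member, and C8-C3 has made 20% of its change in bond order at the transition state of the trifluoromethyl member.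

Set the two new bonds of one member against each other: what do you see in the cyanomethyl member? At the transition state of the cyanomethyl member, C8-C3 and C2-C1 are about equally far along. And in the acetoxy member? C8-C3 and C2-C1 are about equally far along at the transition state of the acetoxy member.

Can one number per member stand for both new bonds? It can. On average the two forming bonds stand at 24% of their change in bond order at the transition state of the cyanomethyl member, and on average the two forming bonds stand at 25% of their change in bond order at the transition state of the acetoxy member. The remaining two members complete the set. On average the two forming bonds stand at 27% of their change in bond order at the transition state of the methoxy member, and on average the two forming bonds stand at 17% of their change in bond order at the transition state of the trifluoromethyl member.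

One last question: how evenly do the two bonds change? The measure for that is the synchronicity. The calculation finds a synchronicity of 0.96 at the transition state of the cyanomethyl member and a synchronicity of 0.93 at the transition state of the acetoxy member. For the other two it finds a synchronicity of 0.90 at the transition state of the methoxy member and a synchronicity of 0.85 at the transition state of the trifluoromethyl member.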